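The bonds at issue in `N1C(=O)/C(=C\c2ccc[nH]2)c2c1ccc(NS([CH:4]=[CH2:2])(=O)=O)c2.C[C:3](C)C>>O=S(Nc1cc2/C(C(=O)Nc2cc1)=C/c1[nH]ccc1)([CH:4][CH2:2][C:3](C)(C)C)=O` are C2-C3, which forms, and C2-C4, which falls to a single bond. As drawn, C2 and C4 stay bonded on both sides, and no bond is lost outright. As drawn, the step is an addition of a carbon radical to the methylene carbon of an alkene that bears a sulfonyl group.

The neighbours of the reacting atoms can be read off the drawing. In the tert-butyl radical, C3 carries three methyl groups, and in the product it is a quaternary carbon joined to C2. In the substrate, C2 carries two hydrogens and has C4 as its one carbon neighbour. C4 carries one hydrogen and the sulfur of the sulfonyl group, and that sulfur bears a nitrogen joined to the six-membered ring of the bicyclic core. Elsewhere in the substrate, a carbon-carbon double bond links the five-membered lactam ring to a pyrrole ring, and the step as drawn leaves it unchanged. In the product, the radical centre is C4, next to the sulfur.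

How far apart are C2 and C3 in the transition state, and how much has C2-C4 stretched there? What is the barrier, and where does the product lie in energy?

The alkene of the substrate has a C2-C4 length of 1.32 Å at the start of the path. The computed saddle point shows C2-C3 measuring 2.27 Å in the transition state and C2-C4 measuring 1.35 Å at the transition state. The computed product has a C2-C3 distance of 1.55 Å at the path's end and C2-C4 measuring 1.48 Å at the product end.

For the energies that come next, gas-phase free energy (298 K, 1 atm, low modes treated after Grimme) is meant, measured from the complex of the two partners. Behind the energies and geometries stands the neural network potential OrbMol v2. The computation gives a barrier that comes to 3.9 kcal/mol. For the product side, the computed step comes with a reaction energy that comes to -18.4 kcal/mol between the minima at either end. The barrier starts from a single conformer and arrangement of the partners, and a lower one may exist. The potential was trained to match ωB97M-V with def2-TZVPD.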